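`c1ccc(C[C:1](=[CH2:6])[CH2:7][O:5][C:8]#[N:3])cc1`

The ring of six atoms in which the bonds change runs through C6, C1, C7, O5, C8 and N3 in the reaction `c1ccc(C[C:1](=[CH2:6])[CH2:7][O:5][C:8]#[N:3])cc1>>c1ccc(C[C:1]([CH2:6][N:3]=[C:8]=[O:5])=[CH2:7])cc1`. The reactant is a cyanate: O5 links the methylene carbon C7 to C8, and C8 carries N3 through a triple bond. C7 stands on C1, the middle carbon of the allyl unit, and C1 is joined by a double bond to the terminal methylene carbon C6. The one substituent on this allyl unit is a benzyl group on C1, with its phenyl ring attached through a methylene carbon. In a single step, the O5-C7 bond breaks and the new bond N3-C6 forms between the cyano nitrogen and the alkene end. C1-C6 drops to a single bond and C7-C1 rises to a double bond. C8-O5 rises to a double bond, and N3-C8 drops to a double bond. The product is an isocyanate carrying its nitrogen N3 on C6, and C7 is now the terminal methylene carbon. The numbers of 34 reactions of our own computing, each, as drawn, a [3,3]-sigmatropic rearrangement of an allylic cyanate or thiocyanate to an isocyanate or isothiocyanate, stand together on a card (a summary in numbers, counted over reactions of one class) of this reaction's class; all of them start from an allyl cyanate. What changes across the card's reactions: the group on the middle allyl carbon of the cyanate; apart from that they are drawn alike. Measured from the minimum at the reactant end of the path, every barrier here is an electronic energy at ωB97M-V/def2-TZVP//B3LYP-D3(BJ)/def2-SVP in the gas phase. Half of the card's barriers lie under 20.0 kcal/mol, half over it; the middle eight tenths reach from 18.8 kcal/mol to 23.4 kcal/mol. The card checks itself: one member is left out and estimated by the median of the rest, and so each in turn; the mean miss is 1.3 kcal/mol, and for 79% of the members the estimate comes within two kcal/mol. Left out in its turn, this reaction is given 20.0 kcal/mol. Computed for this reaction itself, the barrier is 20.2 kcal/mol. That lies inside the span of the card's middle eight tenths. The estimate is 0.2 kcal/mol too low; this miss is smaller than the card's mean error, 1.3 kcal/mol. At the saddle point, N3-C6 spans 2.33 Å to 2.44 Å over the card's middle eight tenths, is estimated at 2.41 Å and calculated at 2.41 Å; O5-C7 spans 1.97 Å to 2.07 Å over the card's middle eight tenths, is estimated at 2.02 Å and calculated at 2.04 Å.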